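What does the barrier of this step come to, and what margin do I keep on a further step of its kind? Let us take it patiently, from the drawing: `C[C:1]1=[C:8](C=O)[C:10](=[O:3])[C:7](=[O:4])[N:6]1C>>C/[C:1]([C:8](C=O)=[C:10]=[O:3])=[N:6]\C.[C-:7]#[O+:4]`. The molecule on the left is a five-membered ring of N6, C7, C10, C8 and C1. N6 carries a methyl group and is bonded to the carbonyl carbon C7, whose oxygen is O4. C7 is joined on its other side to C10, another carbonyl carbon, whose oxygen is O3. C8, next to C10, carries a formyl group, and C1, between C8 and N6, carries a methyl group; C1 and C8 share the ring's double bond. The step drawn here, read from left to right, is a loss of carbon monoxide from a pyrrole-2,3-dione to an imidoylketene.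

Two bonds break, N6-C7 and C7-C10, and these are the two bonds that hold C7 in the ring. C7 leaves with O4 as carbon monoxide, and C7-O4 rises to a triple bond. The other product has no ring. In it, N6-C1 rises to a double bond, and N6 bears its methyl group and that double bond to C1. C8-C1 drops to a single bond. C10-C8 rises to a double bond, which makes C10 the central carbon of the ketene. One level throughout, B3LYP-D3(BJ)/def2-SVP, geometries and harmonic frequencies included; 298.15 K, an ideal gas at 1 atm; in this class one molecule passes through the saddle point; each barrier is taken from the reactant at its lowest located minimum. A free energy of activation holds more than the electronic barrier: the changes in zero-point energy and thermal enthalpy, and the entropy change times minus the temperature. In free energy the barrier of this step reads 42.6 kcal/mol, in electronic energy 47.7 kcal/mol: they differ by the correction, -5.1 kcal/mol. -4.9 kcal/mol is the median correction over 220 of the class's steps, and -5.5 kcal/mol to -4.2 kcal/mol holds four in five of them; the step told here lies inside that range. Taking 4.9 kcal/mol off the electronic barrier of each of these steps gave the one in free energy to within 0.7 kcal/mol in at least four cases in five: the margin to keep. Checked on this step itself: 42.8 kcal/mol from the rule, 42.6 kcal/mol from the calculation, a distance of 0.2 kcal/mol, inside the margin.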